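Two bonds have to be broken in `C[C@H:5]1[CH:9]=[C:8](c2ncco2)[CH2:3][S:1]1(=O)=O>>C/[CH:5]=[CH:9]\[C:8](c1ncco1)=[CH2:3].O=[S:1]=O`: C5-S1 and C3-S1, the two bonds that hold the sulfur in its ring. No new sigma bond forms anywhere, but three further bonds change their order in the same step: C5-C9 rises to a double bond, C8-C3 rises to a double bond, and C9-C8 drops to a single bond.

The reactant `C[C@H:5]1[CH:9]=[C:8](c2ncco2)[CH2:3][S:1]1(=O)=O` is a five-membered ring made of S1, C3, C8, C9 and C5. S1 carries two doubly bonded oxygen atoms and keeps both of them as it departs. C3 is a methylene group, and C9 bears one hydrogen. C5 bears one hydrogen and a methyl group, and with S1 and C9 as its other neighbours it is a stereocentre. C8 bears an oxazole ring, attached through the carbon that lies between the ring nitrogen and the ring oxygen. No bond to the methyl group and no bond inside the oxazole ring is among those that change.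

Counting bonds around the five-membered ring shows the bookkeeping. C5 and C3 each give up a bond to sulfur and take up a second bond to carbon, while C8 and C9 exchange the double bond they share for one double bond each, pointing outward along the chain. The sulfur leaves as a separate molecule, `O=S=O`, and the four carbons remain as the open diene `[CH2:3]=[C:8](/[CH:9]=[CH:5]\C)c1ncco1`. That diene is drawn with the methyl group and C8 on the same side of C5-C9, and C5 is a stereocentre no longer. What remains to ask is how high the saddle point stands that connects the ring with the open diene and the departing sulfur dioxide.

No structure was relaxed in a solvent: each number there rests on single points at the gas-phase geometries and is set against the gas phase; energies are electronic, at B3LYP-D3(BJ)/def2-SVP, the barrier counted from the minimum at the reactant end of the path; 0.5 kcal/mol or less counts as about the same. The calculation assigns this step a barrier of 22.5 kcal/mol in the gas phase. The conductor-like model raises the barrier by 1.2 kcal/mol in acetonitrile and raises it by 0.8 kcal/mol in toluene. SMD raises the barrier by 1.1 kcal/mol in acetonitrile and raises it by 0.6 kcal/mol in toluene. The conductor-like model and SMD lie within 0.5 kcal/mol of each other in the barrier, for each solvent. Charges are IAO charges. The labelled atoms are, as drawn, the ring sulfur S1 and the four ring carbons C3, C5, C8 and C9; at them C5-S1 and C3-S1 break, C5-C9 and C8-C3 rise to double bonds, and C9-C8 drops to a single bond. At the transition state the labelled atoms bear 0.65 e less charge, signs aside, than at the reactant end of the path. In every 100 steps computed alike whose labelled atoms bear over 0.10 e less charge, signs aside, at the transition state, acetonitrile in the conductor-like model lowers the barrier in 31, raises it in 33 and leaves it about the same in 36: this step belongs to the 33 with the higher barrier; in SMD acetonitrile raises this step's barrier. B3LYP-D3(BJ)/def2-SVP puts this step's gas-phase barrier too low: on the same geometries ωB97M-V/def2-TZVP gives 37.6 kcal/mol.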